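Before any energy is trusted, what do the drawn structures say? In `C[N-:4][N+:9]#[C:7]C(F)(F)F` the carbon C7 bears a trifluoromethyl group and is drawn with a triple bond to the positively charged N9. Next to N9 stands N4, which carries the negative formal charge and a methyl group. In `COC[CH:8]=[CH2:6]` the alkene has an unsubstituted methylene end, C6, and an inner carbon, C8, which holds a methoxymethyl group.

The product `COC[C@@H:8]1[C:7](C(F)(F)F)=[N:9][N:4](C)[CH2:6]1` shows what has to happen. C7-C8 forms, and N4-C6 forms. C7-N9 drops to a double bond, and C8-C6 drops to a single bond. The product thus contains a ring of five atoms, with the trifluoromethyl and methoxymethyl groups on neighbouring carbons. At the saddle point the reacting atoms form a ring of five atoms.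

How high is the barrier to this ring closure, and what must be fixed before such a number means anything? A convention comes in here: what follows is electronic energy at B3LYP-D3(BJ)/def2-SVP in the gas phase wherever nothing else is named, with each barrier counted from the separated molecules. All geometries, those of the saddle point and of the minima on both sides, were optimised at that level; every other level is a single point on them. For the geometry's own level, the calculation finds a barrier in electronic energy above the separated molecules at B3LYP-D3(BJ)/def2-SVP in the gas phase that comes to 2.0 kcal/mol. The step ends with a -71.8 kcal/mol reaction energy in electronic energy between the separate, relaxed molecules of the two sides at B3LYP-D3(BJ)/def2-SVP in the gas phase.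

How does the number depend on the dispersion term? A single point on these geometries yields a barrier in electronic energy above the separated molecules at B3LYP/def2-SVP//B3LYP-D3(BJ)/def2-SVP in the gas phase that comes to 9.4 kcal/mol. Stated as a shift, at B3LYP-D3(BJ)/def2-SVP, in electronic energy, the D3(BJ) dispersion term lowers the barrier, counted from the separated molecules, by 7.4 kcal/mol.

What does another level with the same basis set give? Here the step has a barrier in electronic energy above the separated molecules at PBE0-D3(BJ)/def2-SVP//B3LYP-D3(BJ)/def2-SVP in the gas phase that comes to 2.3 kcal/mol. Against the geometry's own level, in electronic energy in the gas phase, the change from B3LYP-D3(BJ)/def2-SVP to PBE0-D3(BJ)/def2-SVP//B3LYP-D3(BJ)/def2-SVP moves the barrier, counted from the separated molecules, by 0.3 kcal/mol, which counts as about the same.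

What of the two remaining levels? One of them returns a barrier in electronic energy above the separated molecules at M06-2X/6-311+G(d,p)//B3LYP-D3(BJ)/def2-SVP in the gas phase that comes to 6.3 kcal/mol, and in electronic energy in the gas phase, the change from B3LYP-D3(BJ)/def2-SVP to M06-2X/6-311+G(d,p)//B3LYP-D3(BJ)/def2-SVP raises the barrier, counted from the separated molecules, by 4.4 kcal/mol. The other has a barrier in electronic energy above the separated molecules at ωB97X-D/6-311+G(d,p)//B3LYP-D3(BJ)/def2-SVP in the gas phase that comes to 6.0 kcal/mol. For this level, in electronic energy in the gas phase, the change from B3LYP-D3(BJ)/def2-SVP to ωB97X-D/6-311+G(d,p)//B3LYP-D3(BJ)/def2-SVP raises the barrier, counted from the separated molecules, by 4.0 kcal/mol.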